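Nothing here is taken on trust, so begin with what is drawn. In `CCN=[C:3]=[N:4]C` the carbon C3 sits between two nitrogens and is doubly bonded to each: one nitrogen bears an ethyl group, and N4 bears a methyl group. In `C[C:8](=[O:9])[OH:7]` the carbon C8 bears a methyl group, the carbonyl oxygen O9 and the hydroxyl oxygen O7, and O7 holds the hydrogen H7. The labelled reaction is `CCN=[C:3]=[N:4]C.C[C:8](=[O:9])[OH:7]>>CC/N=[C:3](/[NH:4]C)[O:9][C:8](C)=[O:7]`. The step drawn here, read from left to right, is an addition of a carboxylic acid to a carbodiimide over a ring of six, giving the O-acylisourea.

Two bonds form, N4-H7 and C3-O9, and one breaks, O7-H7. In the drawn product the former H7 sits on N4, and O9 links C3 to C8. N4-C3 drops to a single bond, O9-C8 drops to a single bond, and C8-O7 rises to a double bond. The drawing shows which atoms are bonded to which; it gives no energy and no sequence of events. For those, the terms come first. What follows is electronic energy at B3LYP-D3(BJ)/def2-SVP in the gas phase wherever nothing else is named, with each barrier counted from the complex of the two partners. Also, by bond order is meant the Wiberg bond order in the IAO basis.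

Look at H7 and at O9. How far does H7 stand from N4 and from O7, and how far does O9 stand from C3? 1% into the stretch of the path in which the bonds change, the electronic energy at B3LYP-D3(BJ)/def2-SVP in the gas phase stands at 4.7 kcal/mol above the complex of the two partners; N4-H7 is 1.64 Å long (bond order 0.18), C3-O9 is 2.47 Å long (0.03), O7-H7 is 1.01 Å long (0.68).

Where does the transition state lie? The transition state comes at 36% of the stretch of the path in which the bonds change. How far have the bond changes come there? Judged by how far the bond changes have come at the transition state, 49% on average (under 40% early, over 60% late), the transition state is central; the per cent of the stretch says where it lies on the way, which is another measure. How high is that saddle? The calculation gives a barrier of 15.5 kcal/mol in electronic energy above the complex of the two partners at B3LYP-D3(BJ)/def2-SVP in the gas phase. A second opinion? It comes as a barrier of 17.7 kcal/mol in electronic energy above the complex of the two partners at ωB97M-V/def2-TZVP//B3LYP-D3(BJ)/def2-SVP in the gas phase.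

Which new bond has come further at the transition state? At the transition state, N4-H7 is further along than C3-O9. Do O7-H7 and C3-O9 change together, or one after the other? Along the path O7-H7 changes before C3-O9. And N4-H7 against C3-O9? Along the path N4-H7 changes before C3-O9. And the two bonds at H7, O7-H7 and N4-H7? Along the path O7-H7 and N4-H7 change together. The path runs in one stage.

Where exactly does C3-O9 reach the middle of its change? C3-O9 reaches half of its change at 55% of the stretch of the path in which the bonds change. And O7-H7? O7-H7 reaches half of its change at 33% of that stretch.

Now ask for C3-O9 and O7-H7 once more: what are their lengths and orders past the saddle? 76% into the stretch of the path in which the bonds change, the electronic energy at B3LYP-D3(BJ)/def2-SVP in the gas phase stands at 5.7 kcal/mol above the complex of the two partners; N4-H7 is 1.03 Å long (bond order 0.78), C3-O9 is 1.60 Å long (0.71), O7-H7 is 1.65 Å long (0.11). Careful: the point at 76% of that stretch is not the path's end: its energy stands 11.5 kcal/mol above the minimum at the product end of the path. The step carries a -5.8 kcal/mol reaction energy in electronic energy between the minima at the two ends of the path at B3LYP-D3(BJ)/def2-SVP in the gas phase.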